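`Fc1c(F)c(F)c([C:8]#[N+:3][CH2-:6])c(F)c1F.COC(=O)[C:4]#[N:9]`

What sits at the reacting atoms, as you see them drawn? On the left, one molecule carries a pentafluorophenyl ring on C8, and C8 is triply bonded to N3, which also holds C6, a methylene end with two hydrogens. The other molecule is small: a methyl ester whose carbonyl carbon is bonded to C4, and C4 is triply bonded to N9. Here is the reaction in full: `Fc1c(F)c(F)c([C:8]#[N+:3][CH2-:6])c(F)c1F.COC(=O)[C:4]#[N:9]>>COC(=O)[C:4]1=[N:9][CH2:6][N:3]=[C:8]1c1c(F)c(F)c(F)c(F)c1F`. The step drawn here, read from left to right, is a 1,3-dipolar cycloaddition of a nitrile ylide to a cyano group.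

Which molecule is which? The nitrile ylide is `[CH2-:6][N+:3]#[C:8]c1c(F)c(F)c(F)c(F)c1F`, with a positive formal charge on N3 and a negative one on C6. Its partner, `COC(=O)C#N`, is methyl cyanoformate, and it carries no formal charges. What do you find on the right? One molecule, `COC(=O)C1=NCN=C1c1c(F)c(F)c(F)c(F)c1F`, also drawn with no formal charges. Count its ring: five atoms, three of them carbon and two of them nitrogen.

Which bonds are new? Two bonds form. C8-C4 joins the carbon bearing the fluorinated aryl ring to the carbon bearing the ester group. C6-N9 joins the methylene carbon to the nitrogen of the cyano group. And what is gone? The triple bond between C4 and N9: on the right, C4-N9 is drawn as a double bond. C8 now has a double bond to N3, and C6 stands between N3 and N9.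

A reaction energy is the difference between the separate, relaxed molecules of the two sides; one set of geometries, optimised at B3LYP-D3(BJ)/def2-SVP, serves both levels; electronic energies in the gas phase are used throughout. This step's reaction energy is -66.5 kcal/mol at B3LYP-D3(BJ)/def2-SVP and -70.4 kcal/mol at ωB97M-V/def2-TZVP; that is a shift of -3.9 kcal/mol. In this class, with 54 steps counted, the median shift is -3.0 kcal/mol, with eight of ten between -3.8 kcal/mol and -2.5 kcal/mol; not among those counted, this step lies under that span. Given a further step of the class, the reaction energy at ωB97M-V/def2-TZVP is estimated as the one at B3LYP-D3(BJ)/def2-SVP less 3.0 kcal/mol; 0.8 kcal/mol is the margin, as far as that span reaches from the median; that margin is on the change of level alone. Applied to this step, the rule turns -66.5 kcal/mol into -69.5 kcal/mol (less 3.0 kcal/mol), against -70.4 kcal/mol at ωB97M-V/def2-TZVP, a gap of 0.9 kcal/mol, outside the margin; if the 3.0 kcal/mol is left out, the gap comes to 3.9 kcal/mol.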